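Student: What does this step do to its atoms, and how much of its barrier carries over to a further step of its kind?

Tutor: Let us begin with the drawing, `CCC(=O)/[C:8]([CH:3]=[CH2:1])=[CH:4]/[C:2](C)=[C:9]=O>>CCC(=O)[C:8]1=[CH:3][CH2:1][C:9](=O)[C:2](C)=[CH:4]1`. As drawn, from left to right, this step is a six-electron ring closure of a dienylketene to a cyclohexa-2,4-dienone. C1 is the methylene end of a vinyl group, joined by a double bond to C3. C3 stands on C8, and C8 carries a propanoyl group and a double bond to C4. C4 is singly bonded to C2, which bears a methyl group. C9 is the central carbon of the ketene, double-bonded to C2 and to its oxygen. The one bond that forms is C9-C1, so a six-membered ring closes. C3-C1 drops to a single bond, and C8-C3 rises to a double bond. C4-C8 drops to a single bond, and C2-C4 rises to a double bond. C9-C2 drops to a single bond. In the product C9 is a ketone carbon flanked by C1 and C2, and C1 is a ring methylene between C3 and C9.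

Barriers are told in electronic energy, at B3LYP-D3(BJ)/def2-SVP; the structures are the gas-phase ones throughout, and a solvent model is laid on them in single-point calculations; each barrier stands above the minimum at the reactant end of the path. From the gas phase to a conductor-like polarizable continuum model of acetonitrile this step's barrier goes from 5.5 kcal/mol to 5.2 kcal/mol: a change of -0.3 kcal/mol. Looking at all 67 counted steps of this class, this change of medium moves the barrier by -0.4 kcal/mol in the median; -0.5 kcal/mol to -0.1 kcal/mol covers eight of ten steps; this step, itself counted, lies within that span. Should a further step of the class come up, the class's rule gives that step's barrier in the conductor-like model of acetonitrile as the one in the gas phase less 0.4 kcal/mol, plus or minus 0.3 kcal/mol, the farthest that the span runs from its median; the margin speaks of the shift alone and leaves open whether the continuum model is right; more than half of the median shift is margin here (0.3 kcal/mol of 0.4 kcal/mol): the direction carries to a further step, the size much less so. Carried out on this step, the rule gives 5.5 kcal/mol less 0.4 kcal/mol, that is 5.1 kcal/mol; the calculation in the conductor-like model of acetonitrile gives 5.2 kcal/mol, so that 0.1 kcal/mol lies between the two, inside the margin; the barrier in the gas phase, left as it is, lies 0.3 kcal/mol from the value computed in the conductor-like model of acetonitrile.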